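`F/[CH:7]=[CH:4]/[CH2:3][B:9](Cl)Cl`

The bond B9-C7 has to form and the bond B9-C3 has to break in `F/[CH:7]=[CH:4]/[CH2:3][B:9](Cl)Cl>>F[C@H:7]([CH:4]=[CH2:3])[B:9](Cl)Cl`. The same drawing shows C3-C4 rising to a double bond and C4-C7 dropping to a single bond. C7 carries the fluorine atom in both structures, and B9 keeps its two chlorine atoms. As drawn, from left to right, this step is a 1,3-borotropic shift of an allylboron compound.

How high is the saddle point between these two structures? How does that figure move with the kind of energy, and with the point from which it is counted? Where does the step end in energy?

A convention comes first: barriers are counted from the reactant at its lowest located minimum; unless something else is named they are given in electronic energy, in the gas phase, at ωB97M-V/def2-TZVP//B3LYP-D3(BJ)/def2-SVP. On that footing the calculation gives a barrier of 26.8 kcal/mol in electronic energy above the reactant at its lowest located minimum at ωB97M-V/def2-TZVP//B3LYP-D3(BJ)/def2-SVP in the gas phase. Zero-point energy is the first correction, and with it the step has a barrier of 26.3 kcal/mol in electronic energy with zero-point energy above the reactant at its lowest located minimum at ωB97M-V/def2-TZVP//B3LYP-D3(BJ)/def2-SVP in the gas phase. As a shift, going from electronic energy to electronic energy with zero-point energy at B3LYP-D3(BJ)/def2-SVP in the gas phase moves the barrier, counted from the reactant at its lowest located minimum, by 0.5 kcal/mol, which counts as about the same. Enthalpy yields a barrier of 25.7 kcal/mol in enthalpy above the reactant at its lowest located minimum at ωB97M-V/def2-TZVP//B3LYP-D3(BJ)/def2-SVP in the gas phase. As a shift, going from electronic energy to enthalpy at B3LYP-D3(BJ)/def2-SVP in the gas phase lowers the barrier, counted from the reactant at its lowest located minimum, by 1.1 kcal/mol. The harmonic treatment of free energy brings a barrier of 28.4 kcal/mol in free energy (harmonic, 1 atm) above the reactant at its lowest located minimum at ωB97M-V/def2-TZVP//B3LYP-D3(BJ)/def2-SVP in the gas phase. Put as a shift, going from electronic energy to free energy (harmonic, 1 atm) at B3LYP-D3(BJ)/def2-SVP in the gas phase raises the barrier, counted from the reactant at its lowest located minimum, by 1.6 kcal/mol.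

The treatment of low modes after Grimme gives each vibration an entropy between that of a harmonic oscillator and that of a free rotor, closer to the rotor the softer the vibration, while zero-point energy and enthalpy stay harmonic. That treatment yields a barrier of 27.5 kcal/mol in free energy (low modes after Grimme, 1 atm) above the reactant at its lowest located minimum at ωB97M-V/def2-TZVP//B3LYP-D3(BJ)/def2-SVP in the gas phase. The standard state comes at the end of this series, and the two treatments give a barrier of 28.4 kcal/mol in free energy (harmonic, 1 M) above the reactant at its lowest located minimum at ωB97M-V/def2-TZVP//B3LYP-D3(BJ)/def2-SVP in the gas phase and a barrier of 27.5 kcal/mol in free energy (low modes after Grimme, 1 M) above the reactant at its lowest located minimum at ωB97M-V/def2-TZVP//B3LYP-D3(BJ)/def2-SVP in the gas phase.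

From where is the barrier counted? The step starts from one molecule, so no separated partners enter. The path has an end of its own on the reactant side, and the count from there comes to a barrier of 26.8 kcal/mol in electronic energy above the minimum at the reactant end of the path at ωB97M-V/def2-TZVP//B3LYP-D3(BJ)/def2-SVP in the gas phase.

The step has a reaction energy of 4.8 kcal/mol in electronic energy between the minima at the two ends of the path at ωB97M-V/def2-TZVP//B3LYP-D3(BJ)/def2-SVP in the gas phase. The path has a reaction energy of 5.4 kcal/mol in electronic energy between the minima at the two ends of the path at B3LYP-D3(BJ)/def2-SVP in the gas phase.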